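Bonds to track in `C[C@@H:1]1[C:5](=O)[CH:4]=[C:8]1c1ccncc1>>C/[CH:1]=[C:8](\c1ccncc1)[CH:4]=[C:5]=O`: C5-C1, C5-C4, C8-C1 and C4-C8. The reactant is a ring ketone, a four-membered carbon ring holding one carbonyl group and one carbon-carbon double bond. C1 is a stereocentre and carries a methyl group and a hydrogen. Next to it in the ring stands C5, the carbonyl carbon, followed by C4, which carries a hydrogen. C8 is the other neighbour of C1 and carries a pyridine ring, attached through the carbon opposite the ring nitrogen. The ring double bond joins C4 and C8.

This step is a ring opening. C5-C1 breaks, and no bond forms between atoms that were apart. C8-C1 rises to a double bond, C4-C8 drops to a single bond, and C5-C4 rises to a double bond. The product is an open-chain ketene, with C5 now bearing double bonds to C4 and to its oxygen. C1 has lost its stereocentre and now bears a double bond to C8. As drawn, the methyl group on C1 and the pyridine ring on C8 stand on the same side of that new double bond.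

The numbers of 41 reactions of our own computing, each, as drawn, an electrocyclic ring opening of a cyclobutenone to a vinylketene, stand together on a card (a summary in numbers, counted over reactions of one class) of this reaction's class; they all start from a 4-methylcyclobutenone with a group at position 3; of each the card counts the path that forms the new stereogenic double bond in the (Z) form. The setting: electronic energy, ωB97M-V/def2-TZVP//B3LYP-D3(BJ)/def2-SVP, the gas phase; a barrier is measured from the minimum at the reactant end of the path. The card's median barrier is 27.9 kcal/mol, and eight of ten of its barriers lie between 27.0 kcal/mol and 31.3 kcal/mol. Tried on its own members, each left out in turn, the median of the others misses the calculated barrier by 1.0 kcal/mol on the mean; 83% of these estimates lie within two kcal/mol. Without this reaction in the count the card's median, its estimate, is 27.9 kcal/mol. This reaction's own calculation finds a barrier of 27.8 kcal/mol. That lies inside the span of the card's middle eight tenths. The estimate stands 0.1 kcal/mol too high, which is smaller than the 1.0 kcal/mol that the card errs by on the mean. At the saddle point, for C5-C1 the card's middle eight tenths run from 2.08 Å to 2.12 Å, the card's estimate is 2.09 Å, the calculated length 2.09 Å.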